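The bonds to be made and broken are read off the reaction as drawn: `COC(=O)C[NH2+:5][BH3-:9].C/[CH:8]=[N:6]/C>>COC(=O)C[NH:5][BH2:9].C[CH2:8][NH:6]C`. The step drawn here, read from left to right, is a transfer of two hydrogens from an amine borane to an imine. H5-N6 and H9-C8 are new on the product side, and H5-N5 and B9-H9 are gone. On the left stands the amine borane `[BH3-:9][NH2+:5]CC(=O)OC`. Its N5 carries B9, two hydrogens, one of them H5, and a methylene group joined to a methyl ester. B9 carries three hydrogens, one of them H9. As drawn, N5 has a formal positive charge and B9 a formal negative one. Its partner is the imine `C/[CH:8]=[N:6]/C`: C8 bears a methyl group and one hydrogen, N6 bears a methyl group, and C8-N6 is the double bond. The two hydrogens that leave stand on neighbouring atoms, B9 and N5, and they arrive on neighbouring atoms, C8 and N6. On the right stands `[BH2:9][NH:5]CC(=O)OC`, uncharged as drawn, with one hydrogen on N5 and two on B9. The second product is the amine `C[CH2:8][NH:6]C`. C8-N6 drops to a single bond. N6 now carries the former H5 and stands between a methyl group and an ethyl group whose methylene carbon is C8. One set of geometries, optimised at B3LYP-D3(BJ)/def2-SVP, serves both levels; the comparison is of electronic energies in the gas phase; a reaction energy is the difference between the separate, relaxed molecules of the two sides. This step's reaction energy reads -24.7 kcal/mol at B3LYP-D3(BJ)/def2-SVP and -23.5 kcal/mol at B3LYP-D3(BJ)/def2-TZVP; that is a shift of +1.2 kcal/mol. Among the 127 steps counted for this class, the median shift is +1.1 kcal/mol, with eight of ten between +0.5 kcal/mol and +1.8 kcal/mol; this step, one of those counted, lies inside that span. With a further step of this class in hand, add 1.1 kcal/mol to its reaction energy at B3LYP-D3(BJ)/def2-SVP to estimate the one at B3LYP-D3(BJ)/def2-TZVP; 0.7 kcal/mol is the margin (how far that span reaches from its median); such a margin covers the move from one level to the other and says nothing of the error left at the second. For this step the rule yields -24.7 kcal/mol plus 1.1 kcal/mol, that is -23.6 kcal/mol; the value computed at B3LYP-D3(BJ)/def2-TZVP is -23.5 kcal/mol, a gap of 0.1 kcal/mol, inside the margin.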